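In the reactant `CO[C:5]([CH2:8][C@H:1](C)[CH:4]=[CH2:7])=[CH2:6]`, a methoxy group sits on C5, and C5 carries the methylene end C6 by a double bond. C5 is also joined to C8, a methylene carbon. C8 leads to C1, which bears a methyl group and is joined to C4. C4 is double-bonded to the methylene end C7.

The step as drawn is `CO[C:5]([CH2:8][C@H:1](C)[CH:4]=[CH2:7])=[CH2:6]>>CO[C:5](=[CH2:8])[CH2:6][CH2:7]/[CH:4]=[CH:1]/C`. Read across the arrow, C7-C6 forms and C1-C8 breaks. C7-C4 drops to a single bond and C5-C6 drops to a single bond, while C4-C1 rises to a double bond and C8-C5 rises to a double bond. The methoxy group stays on C5 and the methyl group stays on C1. As drawn, from left to right, this step is a Cope rearrangement.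

The atoms C1, C8, C5, C6, C7 and C4 make up the ring of six reacting atoms, and at the saddle point this ring is a boat. How high does that saddle point lie, and how far does the answer depend on what is counted?

Here the level is ωB97M-V/def2-TZVP//B3LYP-D3(BJ)/def2-SVP in the gas phase, energies are told in electronic energy and a barrier is measured from the reactant at its lowest located minimum, save where something else is named. For this step the calculation gives a barrier that comes to 46.3 kcal/mol in electronic energy above the reactant at its lowest located minimum at ωB97M-V/def2-TZVP//B3LYP-D3(BJ)/def2-SVP in the gas phase.

What becomes of that figure when the nuclei are given their vibrations? The step then has a barrier that comes to 44.8 kcal/mol in electronic energy with zero-point energy above the reactant at its lowest located minimum at ωB97M-V/def2-TZVP//B3LYP-D3(BJ)/def2-SVP in the gas phase. Next comes a barrier that comes to 44.4 kcal/mol in enthalpy above the reactant at its lowest located minimum at ωB97M-V/def2-TZVP//B3LYP-D3(BJ)/def2-SVP in the gas phase.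

And when the quantity is a free energy? The calculation arrives at a barrier that comes to 46.0 kcal/mol in free energy (harmonic, 1 atm) above the reactant at its lowest located minimum at ωB97M-V/def2-TZVP//B3LYP-D3(BJ)/def2-SVP in the gas phase. A separate treatment of the low modes brings a barrier that comes to 45.5 kcal/mol in free energy (low modes after Grimme, 1 atm) above the reactant at its lowest located minimum at ωB97M-V/def2-TZVP//B3LYP-D3(BJ)/def2-SVP in the gas phase.

What does the choice of standard state change? The standard state of a free energy is the reference assigned to each species, and for dissolved species that reference is a fixed concentration. On that footing the step shows a barrier that comes to 46.0 kcal/mol in free energy (harmonic, 1 M) above the reactant at its lowest located minimum at ωB97M-V/def2-TZVP//B3LYP-D3(BJ)/def2-SVP in the gas phase. Beside it stands a barrier that comes to 45.5 kcal/mol in free energy (low modes after Grimme, 1 M) above the reactant at its lowest located minimum at ωB97M-V/def2-TZVP//B3LYP-D3(BJ)/def2-SVP in the gas phase.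

How does the electronic barrier respond when only the method of the energy is exchanged? Keeping the structures of the saddle point and of the minima on both sides as B3LYP-D3(BJ)/def2-SVP gave them, the barrier in electronic energy above the reactant at its lowest located minimum in the gas phase is 39.6 kcal/mol at B3LYP-D3(BJ)/def2-SVP, 44.3 kcal/mol at M06-2X/6-311+G(d,p), 41.2 kcal/mol at PBE0-D3(BJ)/def2-TZVP and 46.3 kcal/mol at ωB97M-V/def2-TZVP. Measured against the level of the geometries, two of these can be read as shifts. Going from B3LYP-D3(BJ)/def2-SVP to M06-2X/6-311+G(d,p)//B3LYP-D3(BJ)/def2-SVP, in electronic energy in the gas phase, raises the barrier, counted from the reactant at its lowest located minimum, by 4.7 kcal/mol. Going from B3LYP-D3(BJ)/def2-SVP to PBE0-D3(BJ)/def2-TZVP//B3LYP-D3(BJ)/def2-SVP, in electronic energy in the gas phase, raises the barrier, counted from the reactant at its lowest located minimum, by 1.6 kcal/mol.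

Where does the step lead? It has a reaction energy of 2.5 kcal/mol in electronic energy between the minima at the two ends of the path at B3LYP-D3(BJ)/def2-SVP in the gas phase. It also has a reaction energy of 2.9 kcal/mol in electronic energy between the minima at the two ends of the path at ωB97M-V/def2-TZVP//B3LYP-D3(BJ)/def2-SVP in the gas phase.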